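`C[S@@:6](=O)[O:3][CH2:8][C:5]#[C:4]c1cccc(Cl)c1`

S6 carries a methyl group and a doubly bonded oxygen, and it is singly bonded to O3. O3 is bonded to the methylene carbon C8, and C8 is joined to C5. C5 and C4 share a triple bond, and C4 bears a phenyl ring with a chlorine at its meta position. The reaction as drawn is `C[S@@:6](=O)[O:3][CH2:8][C:5]#[C:4]c1cccc(Cl)c1>>C[S@@:6](=O)(=[O:3])[C:4](c1cccc(Cl)c1)=[C:5]=[CH2:8]`.

The step drawn here, read from left to right, is a [2,3] rearrangement of a propargyl sulfinate to an allenyl sulfone.

Which bonds change in the drawing? C4-S6 forms and C8-O3 breaks. C4-C5 drops to a double bond, while C5-C8 and O3-S6 each rise to a double bond.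

What barrier should these structures have? The forecaster pictured an attack of the lone pair on S6 at C4 during loss of the C8-O3 bond. It expected a ring of five atoms and no charged intermediate. The forecaster reasoned that the aryl ring should stabilise the partial negative charge at C4. It also reasoned that departure from the simple methylene C8 should be easy.

And how far down should the product lie? The forecaster reasoned that a weak sulfur-oxygen single bond and a carbon-oxygen single bond would be traded for a very strong sulfur-oxygen double bond and a carbon-sulfur bond. It expected the change from alkyne to allene to cost only a little. The forecaster concluded that the step should be strongly downhill.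

How high is the climb in the calculation? Unless something else is named, an energy here is an electronic energy at ωB97M-V/def2-TZVP on geometries from B3LYP-D3(BJ)/def2-SVP in the gas phase, and a barrier is counted from the reactant at its lowest located minimum. The saddle point stands at a 27.9 kcal/mol barrier in electronic energy above the reactant at its lowest located minimum at ωB97M-V/def2-TZVP//B3LYP-D3(BJ)/def2-SVP in the gas phase.

The blind forecast of 25.0 kcal/mol for the barrier in electronic energy above the reactant at its lowest located minimum at ωB97M-V/def2-TZVP//B3LYP-D3(BJ)/def2-SVP in the gas phase was 2.9 kcal/mol too low.

Does the kind of energy matter? Zero-point energy is the vibrational energy that a molecule keeps even at absolute zero. Counting it, the step has a 27.2 kcal/mol barrier in electronic energy with zero-point energy above the reactant at its lowest located minimum at ωB97M-V/def2-TZVP//B3LYP-D3(BJ)/def2-SVP in the gas phase. Enthalpy comes next, with a 26.6 kcal/mol barrier in enthalpy above the reactant at its lowest located minimum at ωB97M-V/def2-TZVP//B3LYP-D3(BJ)/def2-SVP in the gas phase. The harmonic treatment of free energy yields a 30.2 kcal/mol barrier in free energy (harmonic, 1 atm) above the reactant at its lowest located minimum at ωB97M-V/def2-TZVP//B3LYP-D3(BJ)/def2-SVP in the gas phase. Changing the standard state, the calculation has a 30.2 kcal/mol barrier in free energy (harmonic, 1 M) above the reactant at its lowest located minimum at ωB97M-V/def2-TZVP//B3LYP-D3(BJ)/def2-SVP in the gas phase. Treating the low modes separately brings a 28.8 kcal/mol barrier in free energy (low modes after Grimme, 1 atm) above the reactant at its lowest located minimum at ωB97M-V/def2-TZVP//B3LYP-D3(BJ)/def2-SVP in the gas phase. That treatment at the other standard state brings a 28.8 kcal/mol barrier in free energy (low modes after Grimme, 1 M) above the reactant at its lowest located minimum at ωB97M-V/def2-TZVP//B3LYP-D3(BJ)/def2-SVP in the gas phase.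

From where else can the count start? The minimum at the reactant end of the path is a starting point of its own, and from there the climb is a 25.8 kcal/mol barrier in electronic energy above the minimum at the reactant end of the path at ωB97M-V/def2-TZVP//B3LYP-D3(BJ)/def2-SVP in the gas phase.

Where does the step lead? The step has a reaction energy of -11.2 kcal/mol in electronic energy between the separate, relaxed molecules of the two sides at ωB97M-V/def2-TZVP//B3LYP-D3(BJ)/def2-SVP in the gas phase.

The blind forecast of -22.0 kcal/mol for the reaction energy in electronic energy between the separate, relaxed molecules of the two sides at ωB97M-V/def2-TZVP//B3LYP-D3(BJ)/def2-SVP in the gas phase was 10.8 kcal/mol too low.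

The path shows a reaction energy of -13.2 kcal/mol in electronic energy between the minima at the two ends of the path at ωB97M-V/def2-TZVP//B3LYP-D3(BJ)/def2-SVP in the gas phase. The calculation also holds a reaction energy of 0.1 kcal/mol in electronic energy between the minima at the two ends of the path at B3LYP-D3(BJ)/def2-SVP in the gas phase.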